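How high is the barrier when an amide on a ring turns about its carbon-nitrogen bond? The drawings to read are `n1nn[nH]c1[CH2:3][C:2]([NH:1][c:4]1c(c2c(cccc2)oc1)=O)=[O:5]`, molecule A, and `c1[o:14][c:11]([C:7]([NH:13][c:9]2[cH:12]c(Br)cc3c2N(S(c2ccc(OC)cc2)(=O)=O)CC3)=[O:10])cc1`, molecule B. OrbMol v2 (a neural network potential) provided both geometries and energies. Both drawings hold a secondary amide: a nitrogen bearing a hydrogen and a ring carbon, joined to a carbonyl carbon that carries the oxygen and a further carbon. Each shows a rotation around the carbon-nitrogen bond in an N-aryl amide. In molecule A the moving bond is C2-N1, with H1 and C4 on N1, and O5 and C3 on C2. C4 is a ring carbon of a chromone, bonded on one side to the ketone carbon of that ring and on the other to a carbon that leads to the ring oxygen. C3 is a methylene, a hinge between the amide and a tetrazole ring. In molecule B the moving bond is C7-N13, with H13 and C9 on N13, and O10 and C11 on C7. Here the carbonyl carbon has no methylene hinge: C11 is a furan carbon, bonded to the ring oxygen O14. C9 is a benzene carbon of an indoline, flanked by C12 and by the fusion carbon that holds the ring nitrogen. At the moving part, then, the difference lies in what each carbonyl carbon and each ring carbon carry. Energies are gas-phase electronic energy, measured from the starting minimum. The first path crosses a barrier of 20.8 kcal/mol for molecule A. Each barrier comes from one starting conformer only. C4 and H1 of molecule A trade places: C4 is on the side of O5 in the form it leaves, H1 in the form it reaches. At the saddle point C2-N1 of molecule A comes to 1.44 Å; it is 1.35 Å in the form it leaves and 1.36 Å in the form it reaches. C2-C3 of molecule A turns as well on the way, and a turn about N1-C4 of molecule A comes with the motion. The second minimum of molecule A sits 6.1 kcal/mol above the first. The potential approximates ωB97M-V in def2-TZVPD. The second path crosses a barrier of 14.8 kcal/mol for molecule B and has a return barrier of molecule B of 7.0 kcal/mol. Counted from the start, the final form of molecule B is 7.8 kcal/mol higher. The side of O10 of molecule B is held by C9 in the form it leaves and by H13 in the form it reaches. The torsion O10-C7-N13-H13 of molecule B is about -175° in the form it leaves, 110° in the transition structure and about 25° in the form it reaches. In the form it leaves the dihedral angle O10-C7-N13-C9 of molecule B is about 0°, at the transition state -113°, in the form it reaches about -170°. C7-N13 of molecule B goes from 1.37 Å in the form it leaves to 1.43 Å at the saddle point and to 1.37 Å in the form it reaches. The sum of the three bond angles at N13 of molecule B is 360° in the form it leaves, about 345° in the transition structure and 359° in the form it reaches. At the transition state C9 and H13 of molecule B straddle the carbonyl plane and lean away from O10. In the drawing, O14 lies in the furan ring that C11 joins to the amide. The contact H13···O14 of molecule B is 2.2 Å in the form it leaves, 2.9 Å at the saddle point and 3.8 Å in the form it reaches. C7-C11 of molecule B moves from 1.48 Å through 1.47 Å at the transition state to 1.48 Å. The indoline, with its bromine and its sulfonyl group, hangs from C9. The group joined through C9-N13 of molecule B turns as well. The departure from flat about C9-N13 of molecule B is about 20° in the form it leaves, about 20° at the saddle point and about 45° in the form it reaches. From molecule B to molecule A the barrier goes up by 6.0 kcal/mol. Far from the moving bonds, molecule A ends in the tetrazole ring, while molecule B carries a bromine on its benzene ring and, on the ring nitrogen, a sulfonyl group bearing a methoxy-substituted benzene ring. These molecules differ in more than the groups next to the axis. Every bond of each drawing stays in place along its path. Each molecule has one located saddle point here, and others may exist.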